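The methyl member, `C[C:5]1=[CH:6][C@H:7]2[C:2](=O)[O:4][C@@H:11]1[C:9](c1ccccc1)=[CH:1]2`, and the methoxy member, `CO[C:5]1=[CH:6][C@@H:7]2[C:2](=O)[O:4][C@H:11]1[C:9](c1ccccc1)=[CH:1]2`, share one bicyclic lactone frame. A phenyl group sits on C9, the carbonyl carbon C2 is bonded to C7, and the ring oxygen O4 joins C2 to C11. The one difference is the group on C5: methyl in one member, methoxy in the other. C5 is double-bonded to C6 and single-bonded to C11, and C11 is the carbon that carries O4.

The step as drawn for the methyl member is `C[C:5]1=[CH:6][C@H:7]2[C:2](=O)[O:4][C@@H:11]1[C:9](c1ccccc1)=[CH:1]2>>O=[C:2]=[O:4].C[c:5]1[cH:11][c:9](-c2ccccc2)[cH:1][cH:7][cH:6]1`. C7-C2 breaks and C11-O4 breaks, carbon dioxide leaves, and the carbocycle becomes an arene ring. The varied group stands on C5, an atom of that ring and the neighbour of C11.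

One would expect partial positive character to build on C11 while the bond to O4 loosened. The forecaster reasoned that added electron density in the double bond between C5 and C6 should ease that loosening. The forecaster expected methoxy to supply this density more strongly than methyl. The forecaster reasoned that the methoxy oxygen would pull on C11 and that methyl would carry no such penalty. The forecaster judged the donation to outweigh the pull. The forecaster concluded that the methoxy member should have the lower barrier, and it judged how wide the gap should be.

Barriers are counted from the minimum at the reactant end of the path; unless something else is named they are given in electronic energy, in the gas phase, at ωB97M-V/def2-TZVP//B3LYP-D3(BJ)/def2-SVP. On the direction of the effect, the blind forecast that the methoxy member would have the lower barrier does not hold: the barrier in electronic energy above the minimum at the reactant end of the path at ωB97M-V/def2-TZVP//B3LYP-D3(BJ)/def2-SVP in the gas phase for the methoxy member, 22.3 kcal/mol, is higher than that for the methyl member, 20.3 kcal/mol. The blind forecast of 1.5 kcal/mol for the gap by which the methoxy member would lie below the other, both barriers taken in electronic energy above the minimum at the reactant end of the path at ωB97M-V/def2-TZVP//B3LYP-D3(BJ)/def2-SVP in the gas phase, came out 3.5 kcal/mol too large. Set side by side, the barrier in electronic energy above the minimum at the reactant end of the path at ωB97M-V/def2-TZVP//B3LYP-D3(BJ)/def2-SVP in the gas phase of the methoxy member lies 2.0 kcal/mol above that of the methyl member.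

The transition states come next, starting at C11, the neighbour of C5. By bond order is meant the Wiberg bond order in the IAO basis, by charge the IAO charge, at B3LYP-D3(BJ)/def2-SVP. C11-O4 is further along than C7-C2 at the transition state of the methyl member, and at the transition state of the methoxy member, C7-C2 is less advanced than C11-O4. The transition state is early in both members. Bond by bond and atom by atom, the two members are about the same in the share of its change in bond order that C7-C2 has made, the share of its change in bond order that C11-O4 has made, the charge on C7, the charge on C11, the charge on O4 and the charge on C2, all at the transition state.

At the product end of the path, the reaction energy in electronic energy between the minima at the two ends of the path at ωB97M-V/def2-TZVP//B3LYP-D3(BJ)/def2-SVP in the gas phase for the methyl member, -45.9 kcal/mol, and that for the methoxy member, -45.1 kcal/mol, are about the same.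

The functional of the geometries supplies a second pair of barriers. The methyl member comes to a barrier of 15.9 kcal/mol in electronic energy above the minimum at the reactant end of the path at B3LYP-D3(BJ)/def2-SVP in the gas phase for the methyl member. The methoxy member comes to a barrier of 17.5 kcal/mol in electronic energy above the minimum at the reactant end of the path at B3LYP-D3(BJ)/def2-SVP in the gas phase for the methoxy member.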